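Stand with me at the reactant end of the path, where every bond is still as drawn. You are looking at `C/[C:9](=[N:1]/[NH:2][C:3](N)=O)[OH:7]`. Read it from the middle outward. C9 carries a methyl group and the hydroxyl oxygen O7, and it is doubly bonded to N1. N1 is singly bonded to N2, and N2 holds a hydrogen and the carbonyl carbon C3, which bears an amino group of its own.

What has to come out of this? Two molecules: `C[C-:9]=[N+:1]=[NH:2]` and `N[C:3](=O)[OH:7]`. Compare the drawings and you can list the changes yourself. The hydroxyl group leaves one carbon for another. C9-O7 breaks. C3-O7 forms. N2-C3 breaks, and that cut sets the two fragments free. How do the reacting atoms connect? Count them round: C9, N1, N2, C3, O7, and back to C9. That is a ring of five atoms at the transition state.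

So here are the questions for the walk. How high is the climb? Where on the path does the transition state lie? And do the three bonds change as one, or does one of them hang back?

Two conventions, and then we go. On energies: unless something else is named, an energy here is an electronic energy at B3LYP-D3(BJ)/def2-SVP in the gas phase, and a barrier is counted from the minimum at the reactant end of the path. On bonds: by bond order is meant the Wiberg bond order in the IAO basis.

Now move along the path and stop for a look at O7 and its two carbon partners. The calculation gives a snapshot there: at 26% of the stretch of the path in which the bonds change the electronic energy at B3LYP-D3(BJ)/def2-SVP in the gas phase is 40.9 kcal/mol above the minimum at the reactant end of the path, with C3-O7 at 2.15 Å (bond order 0.10), C9-O7 at 1.40 Å (0.96), N2-C3 at 1.47 Å (0.94).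

Keep your eye on the same three distances, and ask in particular what the link between N2 and C3 is doing when the energy reaches its top. Where is that top? According to the calculation, the transition state comes at 71% of the stretch of the path in which the bonds change. Look at the ring at that place: at 71% of the stretch of the path in which the bonds change the electronic energy at B3LYP-D3(BJ)/def2-SVP in the gas phase is 85.7 kcal/mol above the minimum at the reactant end of the path, with C3-O7 at 1.52 Å (bond order 0.74), C9-O7 at 2.11 Å (0.24), N2-C3 at 1.72 Å (0.58).

Is that position near the reactant end or near the product end in terms of bonding? The calculation settles it: judged by how far the bond changes have come, the transition state is late.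

What about the sequence? Take the bond that closes onto C3 and the bond that opens from C3, and compare them over the whole walk: along the path N2-C3 lags behind C3-O7. Set the same bond beside the other bond of O7, and along the path N2-C3 lags behind C9-O7. Does that split the journey into separate episodes? In the calculation, along the path the bonds change in one stage.

That leaves the height. For this transfer of the hydroxyl group the calculation gives a barrier of 85.7 kcal/mol in electronic energy above the minimum at the reactant end of the path at B3LYP-D3(BJ)/def2-SVP in the gas phase. Does a second method on the same geometries tell you something else? It gives a barrier of 87.2 kcal/mol in electronic energy above the minimum at the reactant end of the path at ωB97M-V/def2-TZVP//B3LYP-D3(BJ)/def2-SVP in the gas phase.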